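`CC(=O)O/[CH:7]=[CH:3]/[CH:1]=[CH2:6].FC(F)[CH:4]=[O:5]`

Six atoms make up the ring in which the bonds change: C7, C3, C1 and C6 from the diene `C=C/C=C/OC(C)=O`, and C4 and O5 from the aldehyde `O=CC(F)F`. With the difluoromethyl aldehyde the reaction as drawn is `CC(=O)O/[CH:7]=[CH:3]/[CH:1]=[CH2:6].FC(F)[CH:4]=[O:5]>>CC(=O)O[C@@H:7]1[CH:3]=[CH:1][CH2:6][O:5][C@H:4]1C(F)F`, and with the 2-chlorophenyl aldehyde it is `CC(=O)O/[CH:7]=[CH:3]/[CH:1]=[CH2:6].Clc1ccccc1[CH:4]=[O:5]>>CC(=O)O[C@H:7]1[CH:3]=[CH:1][CH2:6][O:5][C@@H:4]1c1ccccc1Cl`. Reading the drawings, two bonds form: C7-C4 and C6-O5. C3-C1 rises to a double bond. Each of C7-C3, C1-C6 and C4-O5 drops to a single bond.

One thing differs between the two reactions: the group on C4, difluoromethyl in one and 2-chlorophenyl in the other. The varied group stands right on a reacting atom: C4 is the carbon that receives the new bond from C7, the diene carbon carrying the acetate group. The other new bond, C6-O5, starts from the oxygen next to C4 and reaches the methylene end of the diene. What does swapping the group on C4 do to the barrier? At the transition state, does the change show up in the bond at C4, in the bond at O5, in both or in neither? And where does each reaction end?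

From here on, unless the sentence names something else, read every energy as electronic energy at ωB97M-V/def2-TZVP on geometries from B3LYP-D3(BJ)/def2-SVP in the gas phase and every barrier as measured from the separated molecules. Each member's transition state is the exo one; the endo paths are not compared here. In the calculation, going from the 2-chlorophenyl member to the difluoromethyl member lowers the barrier in electronic energy above the separated molecules at ωB97M-V/def2-TZVP//B3LYP-D3(BJ)/def2-SVP in the gas phase by 2.6 kcal/mol, from 24.7 kcal/mol to 22.1 kcal/mol. The method used for the geometries gives barriers of its own as well: the barrier in electronic energy above the separated molecules at B3LYP-D3(BJ)/def2-SVP in the gas phase for the 2-chlorophenyl member, 17.9 kcal/mol, is higher than that for the difluoromethyl member, 15.3 kcal/mol.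

Now to the transition state of each member, one bond at a time. Here, the bond orders are of Wiberg's kind, in the IAO basis, at B3LYP-D3(BJ)/def2-SVP. The natural bond to start with is C7-C4, which ends on the carbon bearing the varied group. How far has it come in each member, and how evenly do the two new bonds form? The two members are about the same in the mean share of their change in bond order that the two forming bonds have made, the share of its change in bond order that C7-C4 has made and the synchronicity, all at the transition state.

Then there is C6-O5, the bond at the oxygen beside C4. How far has it come in each member? At that bond, the share of its change in bond order that C6-O5 has made at the transition state of the 2-chlorophenyl member, 48%, is larger than that at the transition state of the difluoromethyl member, 37%. As for where each saddle point stands on the path, the transition state is central in both members.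

Where does each step end? For the finished rings, the reaction energy in electronic energy between the separate, relaxed molecules of the two sides at ωB97M-V/def2-TZVP//B3LYP-D3(BJ)/def2-SVP in the gas phase for the 2-chlorophenyl member, -25.7 kcal/mol, is higher than that for the difluoromethyl member, -32.0 kcal/mol.

Does the barrier go along with how far C6-O5 has come at the transition state?

In this pair the lower barrier in electronic energy above the separated molecules at ωB97M-V/def2-TZVP//B3LYP-D3(BJ)/def2-SVP in the gas phase goes with the smaller share of its change in bond order that C6-O5 has made at the transition state.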